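The bonds that have to go can be read off `COC(=O)[C:7]1=[C:9](C(F)F)[CH2:2][N:4]=[N:8][CH2:1]1>>COC(=O)[C:7]([C:9](C(F)F)=[CH2:2])=[CH2:1].[N:4]#[N:8]`: C2-N4 and C1-N8 break, and no new bond joins two atoms that were apart.

As drawn, from left to right, this step is a retro-Diels-Alder loss of dinitrogen from a 3,6-dihydropyridazine to a diene.

The reactant `COC(=O)[C:7]1=[C:9](C(F)F)[CH2:2][N:4]=[N:8][CH2:1]1` is a ring of six atoms, running C7, C9, C2, N4, N8, C1 and closing back on C7. It holds two double bonds as drawn, C9-C7 between the carbons and N8-N4 between the nitrogens. C7 carries the methyl ester group and C9 carries the difluoromethyl group. C2 and C1 are methylene carbons with two hydrogens each, and each is bonded to one ring nitrogen.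

N8-N4 rises to a triple bond, and the two nitrogens leave as dinitrogen, `N#N`. C9-C7 drops to a single bond. C2-C9 rises to a double bond, and C7-C1 rises to a double bond. The diene `[CH2:1]=[C:7]([C:9](=[CH2:2])C(F)F)C(=O)OC` is an open chain of four carbons in the order C2, C9, C7, C1, with C2 and C1 as its two methylene ends.

Nothing was optimised in a solvent model: the gas-phase geometries are kept, and the energy in such a model is computed on them as they are; every barrier is taken from the reactant at its lowest located minimum; barriers are told in electronic energy, at B3LYP-D3(BJ)/def2-SVP.

The barrier of this step is 10.6 kcal/mol in the gas phase, 12.1 kcal/mol in a conductor-like polarizable continuum model of acetonitrile, and the shift is +1.5 kcal/mol.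

Looking at all 345 counted steps of this class, eight of ten shifts lie from +0.8 kcal/mol to +2.3 kcal/mol, around a median of +1.9 kcal/mol; this step is one of the counted; it lies within that span.

Where a further step of this class comes in, the barrier in the conductor-like model of acetonitrile is estimated as the one in the gas phase plus 1.9 kcal/mol; the margin on that is 1.1 kcal/mol, the farthest that the span runs from its median; the margin speaks of the shift alone and leaves open whether the continuum model is right; the margin of this class is larger than half of its median shift (1.1 kcal/mol against 1.9 kcal/mol): in eight of ten counted steps the barrier shifts the same way, by +0.8 kcal/mol at one end and +2.3 kcal/mol at the other.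

This step's barrier by the rule is 10.6 kcal/mol plus 1.9 kcal/mol, which is 12.5 kcal/mol, while the conductor-like model of acetonitrile gives 12.1 kcal/mol, a distance of 0.4 kcal/mol, inside the margin; had nothing been added, 1.5 kcal/mol would lie between the two.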